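`CCC(=O)[N-:6][N+:2](C)=[CH2:4].COC(=O)[CH:3]=[CH2:9]`

Two bonds have to be made, C4-C9 and N6-C3, and the drawing marks no bond as lost altogether: `CCC(=O)[N-:6][N+:2](C)=[CH2:4].COC(=O)[CH:3]=[CH2:9]>>CCC(=O)[N:6]1[N:2](C)[CH2:4][CH2:9][C@H:3]1C(=O)OC`. As drawn, from left to right, this step is a 1,3-dipolar cycloaddition of an azomethine imine to an alkene. C4-N2 drops to a single bond. C9-C3 drops to a single bond as well.

Take nothing on trust and check the atoms one by one. In `CCC(=O)[N-:6][N+:2](C)=[CH2:4]` the formal negative charge stands on N6 and the formal positive charge on N2. N2 also carries a methyl group and the double bond to the methylene carbon C4, while N6 carries a carbonyl group. In `COC(=O)[CH:3]=[CH2:9]` the ester group stands on C3, and C9 is the methylene end of the double bond. Read the new bonds against the labels: C4 goes to C9, N6 goes to C3, and N2 stays joined to N6. The drawn product `CCC(=O)[N:6]1[C@H:3](C(=O)OC)[CH2:9][CH2:4][N:2]1C` holds a ring of five atoms. The ester group stays on C3 there, and the carbonyl group stays on N6.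

The drawing settles that much and no more. From here on, what follows is electronic energy at B3LYP-D3(BJ)/def2-SVP in the gas phase, with each barrier counted from the complex of the two partners, wherever nothing else is named. The transition state computed for this step is the endo one. The bond orders are of Wiberg's kind, in the IAO basis.

How far apart are C4 and C9, and how far apart are N6 and C3? At 2% of the stretch of the path in which the bonds change, the electronic energy at B3LYP-D3(BJ)/def2-SVP in the gas phase is 3.2 kcal/mol above the complex of the two partners, with C4-C9 at 2.71 Å (bond order 0.08), N6-C3 at 2.69 Å (0.06).

How high is the saddle point that C4, C9, N6 and C3 have to pass? The calculation finds a barrier that comes to 7.8 kcal/mol above the complex of the two partners, in electronic energy at B3LYP-D3(BJ)/def2-SVP in the gas phase. Beside it stands a barrier that comes to 11.8 kcal/mol above the complex of the two partners, in electronic energy at ωB97M-V/def2-TZVP//B3LYP-D3(BJ)/def2-SVP in the gas phase.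

Where does the transition state lie along the stretch? 37% of the stretch of the path in which the bonds change lies before the transition state. And judged by the bonds themselves? Judged by how far the bond changes have come at the transition state, 31% on average (under 40% early, over 60% late), the transition state is early; the per cent of the stretch says where it lies on the way, which is another measure.

Which bond has gone further at the saddle point, C4-C9 or N6-C3? At the transition state, C4-C9 is further along than N6-C3. Do the two change together or one after the other? Along the path N6-C3 lags behind C4-C9. Along the path the bonds change in one stage.

How far along does each bond reach the midpoint of its change? C4-C9 has made half of its change by 41% of the stretch of the path in which the bonds change, and N6-C3 has made half of its change by 67% of that stretch.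

And past the saddle point, what do the lengths of C4-C9 and N6-C3 say? At 75% of the stretch of the path in which the bonds change, the electronic energy at B3LYP-D3(BJ)/def2-SVP in the gas phase is 6.9 kcal/mol below the complex of the two partners, with C4-C9 at 1.59 Å (bond order 0.91), N6-C3 at 2.01 Å (0.58). The path goes on beyond the point at 75% of that stretch: the energy there is still 26.4 kcal/mol above the minimum at the product end of the path. The calculation gives a -33.3 kcal/mol reaction energy between the minima at the two ends of the path, in electronic energy at B3LYP-D3(BJ)/def2-SVP in the gas phase.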